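`C[C:3](C)=[S+:4][O-:9].C[C:2]#[CH:7]>>C[C:3]1(C)[S:4][O:9][C:2](C)=[CH:7]1`

`C[C:3](C)=[S+:4][O-:9].c1ccc([C:2]#[CH:7])nc1>>C[C:3]1(C)[S:4][O:9][C:2](c2ccccn2)=[CH:7]1`

Each of the two reactions drawn here, read from left to right, is a 1,3-dipolar cycloaddition of a sulfine (a thiocarbonyl oxide) to an alkyne.

The single change between the two structures is the group on C2 of the alkyne: the methyl member carries a methyl group there, and the 2-pyridyl member carries a pyridine ring joined through the ring carbon next to its nitrogen. The sulfine is the same molecule in both members. Its S4 bears a formal positive charge and is doubly bonded to C3, which carries two methyl groups; S4 is also singly bonded to O9, which bears a formal negative charge. The alkyne of the methyl member is propyne. In both members the alkyne is terminal, with a hydrogen on C7 and a triple bond between C7 and C2. Two new bonds form in each reaction, C3-C7 and O9-C2, and no bond breaks as drawn. C3-S4 drops to a single bond, and C7-C2 drops to a double bond. The changed group stands directly on C2, an atom that gains a bond. Each product is a neutral five-membered ring of C3, S4, O9, C2 and C7. In this ring, S4 lies between C3 and O9, C3 retains its two methyl groups, and the double bond joins C2 and C7, which retains its hydrogen.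

No lower barrier is named where the two lie within 1.0 kcal/mol; the zero of both barriers is the separated molecules; both media use one set of geometries, optimised in the gas phase; electronic energy and the level B3LYP-D3(BJ)/def2-SVP apply to every barrier here.

The methyl member comes to a barrier of 14.2 kcal/mol in the gas phase, the 2-pyridyl member to one of 12.7 kcal/mol: the two lie 1.5 kcal/mol apart, and the 2-pyridyl member has the lower barrier.

For the methyl member the barrier in a conductor-like polarizable continuum model of toluene is 16.1 kcal/mol, for the 2-pyridyl member it is 13.9 kcal/mol: the 2-pyridyl member has the lower barrier, by 2.2 kcal/mol.

Between the gas phase and the conductor-like model of toluene the two barriers move by +1.9 kcal/mol (the methyl member) and +1.2 kcal/mol (the 2-pyridyl member); the gap between the two, counted as the 2-pyridyl member's barrier less the methyl member's, changes from -1.5 kcal/mol to -2.2 kcal/mol, by 0.7 kcal/mol.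

Among 562 counted pairs that 457 reactions of the class form, barriers move by 1.6 kcal/mol in the median, gaps by 0.2 kcal/mol, each taken without its sign; in eight of ten pairs the gap moves by 0.5 kcal/mol at most; counted over the 276 pairs whose gap is called in the gas phase: the same order in the conductor-like model of toluene in 243, the other order in none, too close to call in 33; this pair is one of those counted.

Where a further pair of the class comes in, the gap in the gas phase stands for the gap in the conductor-like model of toluene, give or take 0.5 kcal/mol in eight cases of ten; a single barrier is another matter: its median move, 1.6 kcal/mol, is at least twice the gap's, 0.2 kcal/mol; these numbers leave aside how near the continuum model comes to the truth.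

With 0.7 kcal/mol, the move of this pair's gap lies beyond the allowance of 0.5 kcal/mol; the order of the two holds, with the 2-pyridyl member the lower in the gas phase as in the conductor-like model of toluene.

How often such an estimate holds was counted on some computed cases of the class; for further cases it may hold less often.

The def2-SVP basis is too small for the bonds of oxidised sulfur. On the same geometries the more reliable ωB97M-V/def2-TZVP gives gas-phase barriers of 23.6 kcal/mol for the methyl member and 23.0 kcal/mol for the 2-pyridyl member.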